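Question: what barrier and what reaction energy does the calculation give for the step `COC(=O)[c:1]1[n:7][n:4][cH:2][n:10][n:6]1.COB(OC)[C:8]#[CH:3]>>COB(OC)[C:8]1=[CH:3][C@@H:2]2[N:4]=[N:7][C@@:1]1(C(=O)OC)[N:6]=[N:10]2` at each of six levels of theory?

Answer: Two bonds have to form, C1-C8 and C2-C3, and as drawn none breaks outright. C1 carries the ester group and C2 a hydrogen; they stand opposite each other in the six-membered ring of `COC(=O)[c:1]1[n:7][n:4][cH:2][n:10][n:6]1`, with two nitrogens between them on each side. The ends of the triple bond in `[CH:3]#[C:8]B(OC)OC` are C8, which carries the boron with its two methoxy groups, and C3, which carries a hydrogen. On the way to the product, C8-C3 drops to a double bond, N6-N10 and N7-N4 rise to double bonds, and C1-N6, C1-N7, N10-C2 and N4-C2 drop to single bonds. In `COB(OC)[C:8]1=[CH:3][C@H:2]2[N:10]=[N:6][C@:1]1(C(=O)OC)[N:7]=[N:4]2`, C1 and C2 are bridgeheads joined by three two-atom bridges: N7 and N4, N6 and N10, C8 and C3. The step drawn here, read from left to right, is a Diels-Alder reaction of an azine with an alkyne.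

The saddle point and the minima on both sides were optimised at B3LYP-D3(BJ)/def2-SVP, and each further level is a single point on those geometries. How high does the saddle point stand over the two molecules, and how much energy does the step release? The setting, unless another is named: electronic energy, B3LYP-D3(BJ)/def2-SVP, the gas phase, with a barrier measured from the separated molecules. The calculation arrives at a 5.4 kcal/mol barrier above the separated molecules, in electronic energy at B3LYP-D3(BJ)/def2-SVP in the gas phase. For the two ends of the step there is a reaction energy that comes to -42.2 kcal/mol between the separate, relaxed molecules of the two sides, in electronic energy at B3LYP-D3(BJ)/def2-SVP in the gas phase.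

What do these numbers become on the other basis set? The first single point brings a 9.9 kcal/mol barrier above the separated molecules, in electronic energy at B3LYP-D3(BJ)/def2-TZVP//B3LYP-D3(BJ)/def2-SVP in the gas phase. Its companion is a reaction energy that comes to -36.1 kcal/mol between the separate, relaxed molecules of the two sides, in electronic energy at B3LYP-D3(BJ)/def2-TZVP//B3LYP-D3(BJ)/def2-SVP in the gas phase. Set against B3LYP-D3(BJ)/def2-SVP, B3LYP-D3(BJ)/def2-TZVP//B3LYP-D3(BJ)/def2-SVP raises the barrier, counted from the separated molecules, by 4.5 kcal/mol; both barriers are in electronic energy in the gas phase.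

Another functional enters next, on the basis set of the geometry, with a 3.0 kcal/mol barrier above the separated molecules, in electronic energy at PBE0-D3(BJ)/def2-SVP//B3LYP-D3(BJ)/def2-SVP in the gas phase. The two ends of the step stand at a reaction energy that comes to -51.4 kcal/mol between the separate, relaxed molecules of the two sides, in electronic energy at PBE0-D3(BJ)/def2-SVP//B3LYP-D3(BJ)/def2-SVP in the gas phase. Set against B3LYP-D3(BJ)/def2-SVP, PBE0-D3(BJ)/def2-SVP//B3LYP-D3(BJ)/def2-SVP lowers the barrier, counted from the separated molecules, by 2.4 kcal/mol; both barriers are in electronic energy in the gas phase.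

The other basis set with this functional brings a 6.7 kcal/mol barrier above the separated molecules, in electronic energy at PBE0-D3(BJ)/def2-TZVP//B3LYP-D3(BJ)/def2-SVP in the gas phase. Beside it stands a reaction energy that comes to -46.6 kcal/mol between the separate, relaxed molecules of the two sides, in electronic energy at PBE0-D3(BJ)/def2-TZVP//B3LYP-D3(BJ)/def2-SVP in the gas phase. Set against B3LYP-D3(BJ)/def2-SVP, PBE0-D3(BJ)/def2-TZVP//B3LYP-D3(BJ)/def2-SVP raises the barrier, counted from the separated molecules, by 1.3 kcal/mol; both barriers are in electronic energy in the gas phase.

What remains is the third functional. On the basis set of the geometry it brings a 9.7 kcal/mol barrier above the separated molecules, in electronic energy at ωB97X-D/def2-SVP//B3LYP-D3(BJ)/def2-SVP in the gas phase. The step as a whole comes out with a reaction energy that comes to -44.1 kcal/mol between the separate, relaxed molecules of the two sides, in electronic energy at ωB97X-D/def2-SVP//B3LYP-D3(BJ)/def2-SVP in the gas phase. Set against B3LYP-D3(BJ)/def2-SVP, ωB97X-D/def2-SVP//B3LYP-D3(BJ)/def2-SVP raises the barrier, counted from the separated molecules, by 4.3 kcal/mol; both barriers are in electronic energy in the gas phase.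

The last single point brings a 13.7 kcal/mol barrier above the separated molecules, in electronic energy at ωB97X-D/def2-TZVP//B3LYP-D3(BJ)/def2-SVP in the gas phase. With it goes a reaction energy that comes to -38.7 kcal/mol between the separate, relaxed molecules of the two sides, in electronic energy at ωB97X-D/def2-TZVP//B3LYP-D3(BJ)/def2-SVP in the gas phase. Set against B3LYP-D3(BJ)/def2-SVP, ωB97X-D/def2-TZVP//B3LYP-D3(BJ)/def2-SVP raises the barrier, counted from the separated molecules, by 8.3 kcal/mol; both barriers are in electronic energy in the gas phase.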